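The ring of atoms in which the bonds change is what I look for first, and the drawing gives it: `C1CC1[C:1]([CH:2]=[CH2:6])=[CH2:9].CO/[CH:7]=[CH:5]/C#N>>CO[C@@H:7]1[CH2:9][C:1](C2CC2)=[CH:2][CH2:6][C@H:5]1C#N`. On the left, C9 and C6 are the two methylene ends of the carbon chain C9, C1, C2, C6, and C1 carries the cyclopropyl ring. In the other reactant, C7 carries the methoxy group and C5 carries the cyano group, with a double bond between these two carbons. At the saddle point these reacting atoms form a ring of six: C9, C1, C2, C6, C5 and C7. This transition state is the exo one, with the cyano group as the reference group.

The step drawn here, read from left to right, is a Diels-Alder reaction.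

Reading the two sides against each other, C6-C5 forms and C9-C7 forms. C2-C1 rises to a double bond. C6-C2 drops to a single bond, C1-C9 drops to a single bond, and C5-C7 drops to a single bond. The cyclopropyl ring stays on C1 throughout, the methoxy group stays on C7 and the cyano group stays on C5.

The saddle point and the minima on both sides were optimised at B3LYP-D3(BJ)/def2-SVP. The other two levels, PBE0-D3(BJ)/def2-SVP and ωB97X-D/def2-SVP, are single points on those structures. How much does the barrier differ at each of them? How high does each level place it? And what becomes of the reaction energy?

What follows is electronic energy at B3LYP-D3(BJ)/def2-SVP in the gas phase, with each barrier counted from the separated molecules, wherever nothing else is named. I read the shifts before anything else, and the first single point gives this answer: from B3LYP-D3(BJ)/def2-SVP to PBE0-D3(BJ)/def2-SVP//B3LYP-D3(BJ)/def2-SVP the barrier, counted from the separated molecules, falls by 1.9 kcal/mol; both barriers are in electronic energy in the gas phase. The second single point has its own shift: from B3LYP-D3(BJ)/def2-SVP to ωB97X-D/def2-SVP//B3LYP-D3(BJ)/def2-SVP the barrier, counted from the separated molecules, rises by 3.8 kcal/mol; both barriers are in electronic energy in the gas phase. Now for the barriers themselves: with the saddle point and the minima on both sides kept as optimised at B3LYP-D3(BJ)/def2-SVP, the barrier in electronic energy above the separated molecules in the gas phase comes to 17.5 kcal/mol at B3LYP-D3(BJ)/def2-SVP, 15.6 kcal/mol at PBE0-D3(BJ)/def2-SVP and 21.3 kcal/mol at ωB97X-D/def2-SVP.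

The remaining question is the energy of the product against the starting pair. The calculation arrives at a reaction energy that comes to -39.2 kcal/mol in electronic energy between the separate, relaxed molecules of the two sides at B3LYP-D3(BJ)/def2-SVP in the gas phase. Next comes a reaction energy that comes to -48.9 kcal/mol in electronic energy between the separate, relaxed molecules of the two sides at PBE0-D3(BJ)/def2-SVP//B3LYP-D3(BJ)/def2-SVP in the gas phase. Then comes a reaction energy that comes to -46.9 kcal/mol in electronic energy between the separate, relaxed molecules of the two sides at ωB97X-D/def2-SVP//B3LYP-D3(BJ)/def2-SVP in the gas phase.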